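In `C[c:7]1[n:5][n:11][cH:2][n:10][n:3]1` a methyl group sits on C7 and a hydrogen on C2, and these two carbons stand opposite each other in the ring, with the nitrogen pairs N3, N10 and N5, N11 between them. In `C[CH:1]=[CH2:4]` the double bond C4-C1 has a methyl group and a hydrogen on C1, while C4 is a methylene end. The product side is `C[C@:7]12[N:5]=[N:11][C@H:2]([N:10]=[N:3]1)[C@@H:1](C)[CH2:4]2`.

The step drawn here, read from left to right, is a Diels-Alder reaction of an azine with an alkene or allene.

The first molecule is a six-membered ring of four nitrogens and two carbons. The second is propene, a three-carbon alkene. The product is one molecule made from these two. Two bonds are new on the product side: C7-C4 forms and C2-C1 forms. C4 now stands between the two methyl-bearing carbons, C7 and C1. No bond is gone as drawn, and the other changes are changes of bond order. C4-C1 drops to a single bond. C7-N3, C7-N5, N10-C2 and N11-C2 each drop to a single bond, and N3-N10 and N5-N11 each rise to a double bond. Three two-atom bridges, N3-N10, N5-N11 and C4-C1, now join C7 and C2. The product is drawn with three defined stereocentres, at C7, C2 and C1.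

Both reaction energies are differences between the separate, relaxed molecules of the two sides, product side less reactant side; a single level serves throughout, B3LYP-D3(BJ)/def2-SVP in the gas phase, for geometries and harmonic frequencies too; throughout this class two molecules become one. The electronic reaction energy of this step, -23.1 kcal/mol, becomes -18.2 kcal/mol with zero-point energy: the correction amounts to +4.9 kcal/mol. The correction is a change in zero-point energy, the energy that every vibration keeps even at absolute zero: two molecules end as one, so free motion has turned into further vibrations, and the product side holds more zero-point energy. Across all classes, over 22,029 computed steps in which two molecules become one (none larger than 28 non-hydrogen atoms), around a median of +4.5 kcal/mol, four in five of the corrections lie from +3.4 kcal/mol to +5.6 kcal/mol; for a step whose class is not counted, that gives: electronic reaction energy plus 4.5 kcal/mol, margin 1.1 kcal/mol. That count is mostly of cycloadditions, though, and a whole class of any kind can lie outside its margin. For the 586 steps counted in this class alone the correction has a median of +4.1 kcal/mol and spans +3.6 kcal/mol to +4.6 kcal/mol in four cases of five; this step lies over that range. The reaction energy with zero-point energy of a further step of this class is estimated by its electronic reaction energy plus 4.1 kcal/mol, the margin being 0.5 kcal/mol (how far that range reaches from its median); neither margin says how accurate a reaction energy is at this level: each measures the spread of the correction. This step by the coarser rule: -18.6 kcal/mol, against -18.2 kcal/mol from the calculation, a gap of 0.4 kcal/mol, inside that rule's margin of 1.1 kcal/mol. The class's rule yields -23.1 kcal/mol plus 4.1 kcal/mol, that is -19.0 kcal/mol, and leaves 0.8 kcal/mol to the computed -18.2 kcal/mol: outside the class's margin of 0.5 kcal/mol; of the two the rule by the count of molecules lands nearer.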